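`CC[N:1]=[N+:9]=[N-:5].Fc1ccccc1[C:4]#[CH:3]`

The one position that changes in this series is the group on N1 of the azide, and four groups are tried there: ethyl, methoxymethyl, allyl and vinyl. The azides are `CCN=[N+]=[N-]`, `COCN=[N+]=[N-]`, `C=CCN=[N+]=[N-]` and `C=CN=[N+]=[N-]`, in that order. Every one of them meets the same partner, `C#Cc1ccccc1F`, a terminal alkyne whose benzene ring carries a fluorine on the carbon next to the one bearing the alkyne. A synthetic chemist wants to know what that swap on the nitrogen does to the barrier, and what else moves with it.

With the ethyl group, the reaction is drawn like this: `CC[N:1]=[N+:9]=[N-:5].Fc1ccccc1[C:4]#[CH:3]>>CC[n:1]1[n:9][n:5][c:4](-c2ccccc2F)[cH:3]1`. Every member runs the same way. N1 is the nitrogen that bears the group, N9 the middle nitrogen with the formal plus charge, and N5 the end nitrogen with the formal minus charge. C3 is the alkyne carbon that carries hydrogen, and C4 the alkyne carbon that carries the fluorophenyl ring. Two bonds form, N1-C3 and N5-C4, and as drawn none breaks. The three nitrogens and the two carbons close into one ring, and the reacting atoms already form that ring of five atoms at the transition state. In the product the group sits on N1, beside C3, and the fluorophenyl ring sits on C4, beside N5. For ethyl, that product is `CCn1cc(-c2ccccc2F)nn1`.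

The difference between the members lies in the chain attached to N1, and N1 is itself one of the atoms that takes up a new bond. In all four, a carbon is bonded to N1. In the ethyl, methoxymethyl and allyl azides that carbon is a methylene group. It carries a methyl group in the ethyl azide, a methoxy oxygen in the methoxymethyl azide, and the start of a carbon-carbon double bond in the allyl azide. In the vinyl azide the carbon on N1 is itself part of a carbon-carbon double bond, with no methylene in between. By the drawings, then, three members form one set and the vinyl member stands by itself.

How high is the barrier for each group, and do the barriers fall into the same sets as the drawings? Energies are given in electronic energy at ωB97M-V/def2-TZVP//B3LYP-D3(BJ)/def2-SVP in the gas phase and a barrier is counted from the separated molecules, unless something else is named. For these four azides with the same alkyne, in rising order of the barrier in electronic energy above the separated molecules at ωB97M-V/def2-TZVP//B3LYP-D3(BJ)/def2-SVP in the gas phase: the allyl member, 19.6 kcal/mol, and the methoxymethyl member, 19.6 kcal/mol, and the ethyl member, 19.7 kcal/mol, about the same; the vinyl member, 21.5 kcal/mol. Across the series the calculation has a range of 1.9 kcal/mol between the lowest and the highest value of the barrier in electronic energy above the separated molecules at ωB97M-V/def2-TZVP//B3LYP-D3(BJ)/def2-SVP in the gas phase in the series.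

Next comes the energy of the whole reaction, from the two starting molecules to the ring. What does each group give? The calculation finds a reaction energy of -78.1 kcal/mol in electronic energy between the separate, relaxed molecules of the two sides at ωB97M-V/def2-TZVP//B3LYP-D3(BJ)/def2-SVP in the gas phase for the ethyl member. Beside it stands a reaction energy of -77.0 kcal/mol in electronic energy between the separate, relaxed molecules of the two sides at ωB97M-V/def2-TZVP//B3LYP-D3(BJ)/def2-SVP in the gas phase for the methoxymethyl member. Then there is a reaction energy of -77.7 kcal/mol in electronic energy between the separate, relaxed molecules of the two sides at ωB97M-V/def2-TZVP//B3LYP-D3(BJ)/def2-SVP in the gas phase for the allyl member. The fourth figure is a reaction energy of -75.0 kcal/mol in electronic energy between the separate, relaxed molecules of the two sides at ωB97M-V/def2-TZVP//B3LYP-D3(BJ)/def2-SVP in the gas phase for the vinyl member.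

Now the transition state itself: how far have the two new bonds come at the top of the climb? The bond orders are of Wiberg's kind, in the IAO basis, at B3LYP-D3(BJ)/def2-SVP. The transition state is early in all four members. Member by member, on average the two forming bonds stand at 22% of their change in bond order at the transition state of the ethyl member, and on average the two forming bonds stand at 23% of their change in bond order at the transition state of the methoxymethyl member. For the other two, on average the two forming bonds stand at 22% of their change in bond order at the transition state of the allyl member, and on average the two forming bonds stand at 23% of their change in bond order at the transition state of the vinyl member.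

One distance is worth a look, the gap between N1 and C3, on the nitrogen that bears the group. In rising order of the length of N1-C3 at the transition state: the methoxymethyl member, 2.07 Å, and the allyl member, 2.08 Å, and the ethyl member, 2.08 Å, about the same; the vinyl member, 2.12 Å.

How evenly do the two new bonds grow in each member? In rising order of the synchronicity at the transition state: the ethyl member, 0.84, and the methoxymethyl member, 0.84, and the allyl member, 0.85, about the same; the vinyl member, 0.91.

And in the vinyl member, where does each bond stand on its own? N1-C3 has made 25% of its change in bond order at the transition state of the vinyl member, and N5-C4 has made 21% of its change in bond order. At the transition state of the vinyl member, N1-C3 and N5-C4 are about equally far along.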